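The step as drawn, `C[S@:8](=[O:4])[CH2:1]/[CH:7]=[CH:5]/C(F)(F)F>>C[S:8][O:4][C@H:5](C(F)(F)F)[CH:7]=[CH2:1]`, has a methyl group and the oxygen O4 on the sulfur S8, and a trifluoromethyl group on C5, the alkene carbon at the other end of the chain from sulfur. As drawn, from left to right, this step is a [2,3]-sigmatropic rearrangement of an allylic sulfoxide or selenoxide (the Mislow-Evans type). The left-hand molecule is an allylic sulfoxide. Its S8 is also bonded to the methylene carbon C1, which is joined to C7, and C5-C7 is a double bond drawn trans. S8 is drawn as a stereocentre. The right-hand molecule is a sulfenate ester, in which O4 sits between S8 and C5 with a single bond to each. Its stereocentre is C5, which carries one hydrogen, the trifluoromethyl group and a vinyl group made up of C7 and C1, with C1 as the terminal methylene. The new bond on the product side is C5-O4, and C1-S8 is gone. C7-C1 rises to a double bond. C5-C7 drops to a single bond, and S8-O4 drops to a single bond. At the transition state, S8, O4, C5, C7 and C1 form a ring of five atoms. One set of geometries, optimised at B3LYP-D3(BJ)/def2-SVP, serves both levels; the energies are electronic, in the gas phase; each reaction energy is taken between the reactant and the product, each at its lowest located minimum. This step's reaction energy is -8.1 kcal/mol at B3LYP-D3(BJ)/def2-SVP and 4.9 kcal/mol at B3LYP-D3(BJ)/def2-TZVP, a shift of +13.0 kcal/mol; so the reaction energy changes sign with the level. Within the class, over 139 counted steps, the shift has its median at +11.6 kcal/mol; +6.5 kcal/mol to +13.0 kcal/mol holds eight of ten; this step is among those counted and lies at the upper end of that span. As to a further step of the class, the class's rule gives that step's reaction energy at B3LYP-D3(BJ)/def2-TZVP as the one at B3LYP-D3(BJ)/def2-SVP plus 11.6 kcal/mol, usually to within 5.1 kcal/mol, that span's farthest reach from its median; that margin is on the change of level alone. Worked on this step, -8.1 kcal/mol plus 11.6 kcal/mol makes 3.5 kcal/mol, where B3LYP-D3(BJ)/def2-TZVP gives 4.9 kcal/mol; the two values lie 1.4 kcal/mol apart, inside the margin.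

How often such an estimate holds was counted on some computed cases of the class; for further cases it may hold less often.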